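`[cH:5]1[cH:10][cH:3][n:7][n:9][cH:11]1.COC(=O)[C:6](OC(C)=O)=[CH2:8]>>COC(=O)[C@@:6]1(OC(C)=O)[C@H:11]2[CH:5]=[CH:10][C@H:3]([N:7]=[N:9]2)[CH2:8]1`

`[cH:5]1[cH:10][cH:3][n:7][n:9][cH:11]1.CC[C:6](C(=O)OC)=[CH2:8]>>CC[C@@:6]1(C(=O)OC)[C@@H:11]2[CH:5]=[CH:10][C@@H:3]([N:7]=[N:9]2)[CH2:8]1`

One class holds both reactions shown: taken from left to right as drawn, either one is a Diels-Alder reaction of an azine with an alkene or allene.

Both left-hand sides hold pyridazine, a six-membered ring in which the adjacent nitrogens N7 and N9 are flanked by C3 and C11, with C10 and C5 closing the ring. Beside it stands an alkene with a double bond between the methylene carbon C8 and C6, and C6 carries a methyl ester group. Each right-hand side holds one molecule, a bicycle with C3 and C11 as bridgeheads, joined by three bridges of two atoms each: N7 and N9, C5 and C10, C8 and C6. Two bonds form in both reactions: C3-C8 and C11-C6. No bond between two atoms of the left-hand side is gone entirely. C8-C6 drops to a single bond, as do the ring bonds C3-N7, N9-C11, C10-C3 and C5-C11. N7-N9 rises to a double bond, and C5-C10 rises to a double bond. The one group that is changed stands on C6: an acetoxy group, joined through its oxygen, in the acetoxy member, and an ethyl group, joined through carbon, in the ethyl member. C6 is itself an atom whose bonds change. The group is attached to it on both sides, on an alkene carbon at the left and on a ring carbon at the right, where C6 is bonded to C8 and C11.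

Structures are not part of the comparison: reactants and products are the gas-phase ones in both media; right-hand side less left-hand side, taken between the separate, relaxed molecules of the two sides: that is either member's reaction energy; the reaction energies compared are electronic ones, from the single level B3LYP-D3(BJ)/def2-SVP; reaction energies are ranked with their signs, the more negative being the lower, and not ranked at 1.0 kcal/mol or less apart.

In the gas phase, -8.8 kcal/mol is computed as the reaction energy of the acetoxy member, -7.1 kcal/mol as that of the ethyl member, so that the acetoxy member lies 1.7 kcal/mol lower.

For the reaction energy in a conductor-like polarizable continuum model of acetonitrile the calculation returns -5.4 kcal/mol for the acetoxy member and -3.8 kcal/mol for the ethyl member; the acetoxy member's reaction energy is the lower of the two, by 1.6 kcal/mol.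

The difference, the ethyl member's reaction energy less the acetoxy member's, is what a formal exchange would cost or give: the ethyl member's reaction forwards together with the acetoxy member's backwards.

The shifts from the gas phase to the conductor-like model of acetonitrile are +3.4 kcal/mol (the acetoxy member) and +3.3 kcal/mol (the ethyl member); with its sign, the difference is +1.7 kcal/mol before and +1.6 kcal/mol after the change, 0.1 kcal/mol apart.

The count for this class covers 319 pairs built from 277 reactions: the median sizes are 1.5 kcal/mol for the shift of a reaction energy and 0.7 kcal/mol for the change of a difference; in eight pairs out of ten the change stays at 1.3 kcal/mol or less; a lower member is named in the gas phase in 233 pairs; in the conductor-like model of acetonitrile that member stays lower in 207, gives way in none, and the call is too close in 26; this pair was itself counted for the class.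

For a pair of the class that was not counted, estimate the difference in the conductor-like model of acetonitrile by the one in the gas phase; eight times out of ten the two lie within 1.3 kcal/mol; of the 233 ranked pairs the ranking survives in 207; for a single reaction energy the median shift is 1.5 kcal/mol: at least twice a difference's 0.7 kcal/mol; the 1.3 kcal/mol reflects how the differences scatter, not how accurate the continuum model is.

In this pair the difference changes by 0.1 kcal/mol, within the rule's 1.3 kcal/mol; in the gas phase as in the conductor-like model of acetonitrile, the lower reaction energy belongs to the acetoxy member.

How often such an estimate holds was counted on some computed cases of the class; for further cases it may hold less often.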